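`C=C[C:9]#[N+:1][O-:7].C[C:3](F)=[CH2:2]`

The reacting atoms form a ring of five: C9, N1 and O7 of one partner, C2 and C3 of the other. The first partner is `C=C[C:9]#[N+:1][O-:7]`, in which C9 carries a vinyl group and is drawn with a triple bond to N1; N1 bears a formal positive charge and its neighbour O7 a formal negative one. The second partner is `C[C:3](F)=[CH2:2]`, an alkene whose C3 carries a methyl group and a fluorine atom, while C2 is an unsubstituted methylene end. The product `C=C[C:9]1=[N:1][O:7][CH2:2][C@:3]1(C)F` contains a five-membered ring, with the vinyl group still on C9 and with methyl and fluorine on a C3 that now has four different neighbours.

A comparison of the drawn structures gives the list of changes. C9-C3 forms, and O7-C2 forms. C9-N1 drops to a double bond, and C3-C2 drops to a single bond. The formal charges on N1 and O7 are gone in the product.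

Several matters stay open once the drawings have been read. How many stages does the path have? Where on it does the transition state lie, and how high is it? How long are the two new bonds at that place, and how long are they at the product end?

Bond lengths alone do not tell how much bonding two atoms share, and a second measure is used beside them: by bond order is meant the Wiberg bond order in the IAO basis. The energies need a convention too: what follows is electronic energy at B3LYP-D3(BJ)/def2-SVP in the gas phase wherever nothing else is named, with each barrier counted from the complex of the two partners.

The number of stages comes at the outset of the walk along the path. In the calculation, along the path the bonds change in one stage. The next thing to locate is the summit: the transition state lies at 34% of the stretch of the path in which the bonds change. As for its character, judged by how far the bond changes have come, the transition state is early.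

At the summit the things to look at are the two gaps across which the partners meet, from C9 to C3 and from O7 to C2. In the optimised structures, 34% into the stretch of the path in which the bonds change, the electronic energy at B3LYP-D3(BJ)/def2-SVP in the gas phase stands at 21.5 kcal/mol above the complex of the two partners; C9-C3 is 2.16 Å long (bond order 0.32), O7-C2 is 2.28 Å long (0.26). The height of this point is the barrier of the step, which the geometry's own level gives as a barrier in electronic energy above the complex of the two partners at B3LYP-D3(BJ)/def2-SVP in the gas phase that comes to 21.5 kcal/mol. A single-point energy on the same geometries yields a barrier in electronic energy above the complex of the two partners at ωB97M-V/def2-TZVP//B3LYP-D3(BJ)/def2-SVP in the gas phase that comes to 23.9 kcal/mol.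

Beyond the summit, each new bond can be followed to its midpoint. According to the computed bond orders, C9-C3 is half changed at 45% of the stretch of the path in which the bonds change, and O7-C2 is half changed at 52% of that stretch.

What remains is the product end of the stretch. There the same two contacts are to be read again, now as members of the closed ring, along with the energy relative to the starting complex. Close to the end, 99% into the stretch of the path in which the bonds change, the electronic energy at B3LYP-D3(BJ)/def2-SVP in the gas phase stands at 23.8 kcal/mol below the complex of the two partners; C9-C3 is 1.57 Å long (bond order 0.93), O7-C2 is 1.62 Å long (0.86).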